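In the diene `Br[c:9]1[cH:3][cH:2][cH:7]o1`, a five-membered ring of four carbons and one oxygen, the bromine atom sits on C9, and C9 and C7 both flank the ring oxygen. C3 and C2 are the two inner carbons, each bearing a hydrogen. In the partner `C/[CH:8]=[CH:4]/C=O`, the double bond C4-C8 carries the aldehyde group on C4 and a methyl group on C8, the two groups on opposite sides of the double bond. The labelled reaction is `Br[c:9]1o[cH:7][cH:2][cH:3]1.C/[CH:8]=[CH:4]/C=O>>C[C@H:8]1[C@H:7]2O[C@:9](Br)([CH:3]=[CH:2]2)[C@@H:4]1C=O`. Two bonds form: C9-C4 is a new bond between the bromine-bearing carbon and the carbon next to the aldehyde group, and C7-C8 is a new bond between the unsubstituted ring carbon beside oxygen and the methyl-bearing carbon. As drawn, C9-C3 drops to a single bond, C2-C7 drops to a single bond and C4-C8 drops to a single bond, while C3-C2 rises to a double bond. The product `C[C@H:8]1[C@@H:7]2[CH:2]=[CH:3][C@@:9](Br)(O2)[C@@H:4]1C=O` is bicyclic, with the oxygen as a bridge between C9 and C7. At the saddle point the reacting atoms form a ring of six atoms, in the endo arrangement, with the enal s-cis. The saddle point and the minima on both sides were optimised at B3LYP-D3(BJ)/def2-SVP; every other level enters as a single point on those geometries. How high is the barrier at the geometry's own level, and what does each of the other levels make of it? On the convention of the energies, what follows is electronic energy at B3LYP-D3(BJ)/def2-SVP in the gas phase wherever nothing else is named, with each barrier counted from the separated molecules. For the cycloaddition the calculation finds a barrier in electronic energy above the separated molecules at B3LYP-D3(BJ)/def2-SVP in the gas phase that comes to 14.9 kcal/mol. The accompanying change from reactants to product is a -8.4 kcal/mol reaction energy in electronic energy between the separate, relaxed molecules of the two sides at B3LYP-D3(BJ)/def2-SVP in the gas phase. The next level in turn yields a barrier in electronic energy above the separated molecules at M06-2X/def2-TZVP//B3LYP-D3(BJ)/def2-SVP in the gas phase that comes to 20.3 kcal/mol. As for the shift, set against B3LYP-D3(BJ)/def2-SVP, M06-2X/def2-TZVP//B3LYP-D3(BJ)/def2-SVP raises the barrier, counted from the separated molecules, by 5.5 kcal/mol, both in electronic energy in the gas phase. Its value for the two sides of the reaction is a -9.1 kcal/mol reaction energy in electronic energy between the separate, relaxed molecules of the two sides at M06-2X/def2-TZVP//B3LYP-D3(BJ)/def2-SVP in the gas phase. The remaining level has a barrier in electronic energy above the separated molecules at ωB97M-V/def2-TZVP//B3LYP-D3(BJ)/def2-SVP in the gas phase that comes to 20.1 kcal/mol. Here, set against B3LYP-D3(BJ)/def2-SVP, ωB97M-V/def2-TZVP//B3LYP-D3(BJ)/def2-SVP raises the barrier, counted from the separated molecules, by 5.3 kcal/mol, both in electronic energy in the gas phase. For the product side the computed result is a -13.4 kcal/mol reaction energy in electronic energy between the separate, relaxed molecules of the two sides at ωB97M-V/def2-TZVP//B3LYP-D3(BJ)/def2-SVP in the gas phase.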